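Drawn reaction: `C[C:3]#[N+:5][CH-:6]/[C:1](C)=[C:8](/c1ncco1)[CH3:2]>>C/[CH:3]=[N:5]/[CH:6]=[C:1](/C)[C:8](c1ncco1)=[CH2:2]`. Start with the neighbours of the reacting atoms. C2 is a methyl carbon on C8, and C8 also bears the oxazole ring and is double-bonded to C1. C1 carries a methyl group of its own and is joined to C6, a carbon with one hydrogen and the formal negative charge. C6 sits on N5, which is formally positive and joined by a triple bond to C3. C3 carries another methyl group and no hydrogen.

As drawn, from left to right, this step is a [1,6] shift of hydrogen from a methyl group, cis to the dipole on the far carbon of the vinyl group, to the nitrile carbon of a C-vinyl nitrile ylide, giving a 2-azatriene.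

So H2-C2 breaks and H2-C3 forms. Along the chain, in the same step, C2-C8 rises to a double bond, C8-C1 drops to a single bond, C1-C6 rises to a double bond and C3-N5 drops to a double bond.

Note for later: by bond order is meant the Wiberg bond order in the IAO basis, by charge the IAO charge, at B3LYP-D3(BJ)/def2-SVP. Open points: where is H2 at the saddle point, what charge does it carry, what has the chain done by then, how high is the climb, and where does the step end?

The saddle point has a single imaginary frequency of 979i cm-1, and the optimised structure there shows 1.43 Å for H2-C3 and 1.29 Å for H2-C2 at the transition state. In bond orders, the calculation has a bond order of 0.38 for H2-C3 and a bond order of 0.55 for H2-C2. As progress, H2-C3 stands at 41% of its change in bond order, and H2-C2 stands at 42% of its change in bond order. At the transition state, H2-C2 and H2-C3 are about equally far along. The transition state is central.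

And H2 itself? Its charge goes from a charge of 0.12 e on H2 at the reactant end of the path to a charge of 0.12 e on H2 at the transition state.

Now the chain. At the saddle point the computed structure has a bond order of 1.23 for C2-C8 and a bond order of 1.39 for C8-C1. It also has a bond order of 1.35 for C1-C6 and a bond order of 1.36 for N5-C6. For the whole path, along the path the bonds change in one stage.

On to the energies. Energies are given in electronic energy at ωB97M-V/def2-TZVP//B3LYP-D3(BJ)/def2-SVP in the gas phase and a barrier is counted from the minimum at the reactant end of the path, unless something else is named. The calculation arrives at a barrier that comes to 12.2 kcal/mol above the minimum at the reactant end of the path, in electronic energy at ωB97M-V/def2-TZVP//B3LYP-D3(BJ)/def2-SVP in the gas phase.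

Where does the step end? The path closes with a reaction energy that comes to -24.3 kcal/mol between the minima at the two ends of the path, in electronic energy at ωB97M-V/def2-TZVP//B3LYP-D3(BJ)/def2-SVP in the gas phase.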